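Start with the groups, and read them off the step as drawn: `CN(C)[C:1](/[CH:6]=[CH:3]\[CH:9]=[CH2:2])=[CH2:8]>>CN(C)[C:1]1=[CH:6][CH:3]=[CH:9][CH2:2][CH2:8]1`. What sits on the reacting atoms? C1 carries the one substituent of the chain, a dimethylamino group, joined through its nitrogen. C8, the methylene end bonded to C1, has two hydrogens and nothing else. C6, the other neighbour of C1, has one hydrogen, and so do C3 and C9. C2 is a methylene end as well, and its neighbour C9 has no group beyond that hydrogen. You see, then, that the nitrogen stands right beside one end of the chain, at C8, and that the other end, C2, has no such group next to it.

The step drawn here, read from left to right, is a 6 pi electrocyclic ring closure.

What is the molecule on the left? It is an open chain of six carbons, running C8, C1, C6, C3, C9, C2, with three double bonds: C1-C8, C3-C6 and C2-C9. The middle one, C3-C6, is drawn cis, with C1 and C9 on the same side of it. And on the right? You have a ring of six carbons with two double bonds, C1-C6 and C3-C9, and with the two methylene groups C2 and C8 now bonded to each other. The dimethylamino group still sits on C1, which is now a ring carbon of a double bond, with C8 on one side of it and C6 on the other.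

Which bond is new? There is one: C2-C8 forms, joining the two methylene ends, so the chain closes to a ring. Which bonds break? None, as drawn; every other change is a change of order. Walk along the chain from C8 to C2 and take them one at a time. C1-C8 drops to a single bond. C6-C1 rises to a double bond. C3-C6 drops to a single bond. C9-C3 rises to a double bond. C2-C9 drops to a single bond.

What stays as it was? The bond from C1 to the nitrogen stands on both sides, the two methyl groups stay on the nitrogen, and no hydrogen moves from one carbon to another.

A bond's progress is the share made of its change in Wiberg bond order from end to end of the path; the energies, electronic, in the gas phase, at B3LYP-D3(BJ)/def2-SVP, count from the minimum at the reactant end of the path.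

19.9 kcal/mol up to the saddle point, -26.5 kcal/mol from end to end of the path.

The saddle point in numbers: C2-C8 2.29 Å (bond order 0.40).

The 174 steps of its class, computed alike, have a median of 40% for how far the forming bond has come at the saddle point, and eight of ten lie between 37% and 41%; here it is 39%: this step lies inside that span.

Cut in two at their median reaction energy, -22.7 kcal/mol, these steps part so: the more downhill half has its saddle points at a median of 41%, the other half at 39%: 2 points apart, the more downhill half the further along, but step by step the tie is weak (a correlation of -0.45 between reaction energy and progress; short of -0.50): in this class the two halves do not part clearly; this step is of the more downhill half.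

Three classes computed alike, in the order of their median reaction energies, each with that median and with the median of how far the bonds have come at its saddle points: 166 steps of the kind a 1,3-dipolar cycloaddition of a nitrile ylide to an alkene: -61.9 kcal/mol, 23%; this step's own class, 174 steps: -22.7 kcal/mol, 40%; 333 steps of the kind a cheletropic loss of carbon monoxide from a cyclic ketone to a diene: +28.4 kcal/mol, 58%.

A next step of this step's class has 3 points to allow for around the class's median: eight of ten or more of its steps keep within that. At the more reliable ωB97M-V/def2-TZVP the median reaction energy for the 1,3-dipolar cycloaddition of a nitrile ylide to an alkene would be about -70 kcal/mol in place of -61.9 kcal/mol.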